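Question: what does the group on the aldehyde carbon do to the barrier when the diene `C=CC(=C)Br` closes a ring onto an aldehyde, and what can be said of the transition state in each case?

The 4-methylphenyl member is drawn as `Br[C:9]([CH:1]=[CH2:7])=[CH2:4].Cc1ccc(C[CH:8]=[O:5])cc1>>Cc1ccc(C[C@H:8]2[CH2:7][CH:1]=[C:9](Br)[CH2:4][O:5]2)cc1`, and the benzyl member as `Br[C:9]([CH:1]=[CH2:7])=[CH2:4].c1ccc(CC[CH:8]=[O:5])cc1>>Br[C:9]1=[CH:1][CH2:7][C@H:8](CCc2ccccc2)[O:5][CH2:4]1`. In both, the diene carries bromine on C9, with the methylene end C4 on that carbon and the methylene end C7 on C1. Two bonds form, C7-C8 and C4-O5, so a ring of six atoms closes. C1-C9 rises to a double bond, while C8-O5, C7-C1 and C9-C4 each drop to a single bond.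

The change sits in the side chain on C8, an atom that gains a bond. In the 4-methylphenyl member one methylene joins C8 to an aryl ring bearing a methyl group; in the benzyl member two methylenes join C8 to a plain phenyl ring.

From these structures one would expect the barrier to depend mainly on how electrophilic the carbonyl carbon is. The forecaster reasoned that an aryl ring one carbon from the carbonyl would pull electron density away inductively and make C8 and O5 slightly more ready to bond. It thought that the extra methylene of the benzyl member would insulate the ring and leave a simple alkyl aldehyde, the less reactive case. The forecaster concluded that the 4-methylphenyl member would have the lower barrier; it also guessed how wide the gap would be.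

The level is ωB97M-V/def2-TZVP//B3LYP-D3(BJ)/def2-SVP in the gas phase, the energies are given in electronic energy and a barrier is counted from the separated molecules, unless something else is named. The blind forecast that the 4-methylphenyl member would have the lower barrier holds: the barrier in electronic energy above the separated molecules at ωB97M-V/def2-TZVP//B3LYP-D3(BJ)/def2-SVP in the gas phase for the 4-methylphenyl member, 26.0 kcal/mol, is lower than that for the benzyl member, 27.5 kcal/mol. On the size of the difference, the blind forecast of 1.0 kcal/mol for the gap by which the 4-methylphenyl member would lie below the other, both barriers taken in electronic energy above the separated molecules at ωB97M-V/def2-TZVP//B3LYP-D3(BJ)/def2-SVP in the gas phase, came out 0.5 kcal/mol too small, which counts as a hit. In the calculation, the barrier in electronic energy above the separated molecules at ωB97M-V/def2-TZVP//B3LYP-D3(BJ)/def2-SVP in the gas phase of the 4-methylphenyl member lies 1.5 kcal/mol below that of the benzyl member.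

Now the transition states. Throughout, by bond order is meant the Wiberg bond order in the IAO basis, by charge the IAO charge, at B3LYP-D3(BJ)/def2-SVP. The bonds to ask about are C7-C8, at the carbon that bears the changed chain, and then C4-O5, at the oxygen of the same carbonyl. For these two bonds and the four atoms at their ends, the two members are about the same in the mean share of their change in bond order that the two forming bonds have made, the charge on C7, the charge on C4, the charge on C8, the charge on O5 and the synchronicity, all at the transition state. As for where each saddle point stands, the transition state is central in both members.

The step ends at the closed ring, and the reaction energy in electronic energy between the separate, relaxed molecules of the two sides at ωB97M-V/def2-TZVP//B3LYP-D3(BJ)/def2-SVP in the gas phase for the benzyl member, -29.7 kcal/mol, and that for the 4-methylphenyl member, -28.9 kcal/mol, are about the same.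

For a second look at the barriers, the barrier in electronic energy above the separated molecules at B3LYP-D3(BJ)/def2-SVP in the gas phase for the 4-methylphenyl member, 19.6 kcal/mol, is lower than that for the benzyl member, 21.8 kcal/mol.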